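The step is drawn as `CC(C)[C:4](=[O:3])[C@:1](O)([O-:5])[CH:2]1OCCO1>>CC(C)[C@@:4]([O-:3])([C:1](O)=[O:5])[CH:2]1OCCO1`. On the left, C1 carries a hydroxyl group, the formally negative oxygen O5 and C2, while its neighbour C4 is a ketone carbon, double-bonded to O3 and bearing an isopropyl group. One substituent of the molecule is a five-membered ring holding two oxygen atoms. C2 is the ring carbon attached to the chain, and both of its ring neighbours are oxygen. As drawn, from left to right, this step is a 1,2-shift of a carbon group in the hydroxide adduct of an aliphatic 1,2-diketone, the migration step of the benzilic acid rearrangement. C2-C4 forms and C1-C2 breaks in the same step. On the right, C4 carries O3 as the negative oxygen, the isopropyl group and C2, and C1 has become a carboxylic acid carbon. O5-C1 rises to a double bond, and C4-O3 drops to a single bond.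

One saddle point lies between these two ends, and several questions attach to its height. How high is it? From which starting point is that height counted? What becomes of it at other levels of theory? And where does the step end, measured against its start?

Here the level is ωB97M-V/def2-TZVP//B3LYP-D3(BJ)/ma-def2-SVP (with p functions on hydrogen) in a conductor-like polarizable continuum model of water, energies are told in electronic energy and a barrier is measured from the reactant at its lowest located minimum, save where something else is named; the geometries were optimised in that medium too. For the saddle point of this step, the calculation finds a barrier of 24.5 kcal/mol at ωB97M-V/def2-TZVP//B3LYP-D3(BJ)/ma-def2-SVP (with p functions on hydrogen) in a conductor-like polarizable continuum model of water, in electronic energy, above the reactant at its lowest located minimum.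

One molecule reacts here, so the count involves a single species and two partners never enter it. The minimum at the reactant end of the path offers a starting point of its own. Counted from there, the step has a barrier of 24.5 kcal/mol at ωB97M-V/def2-TZVP//B3LYP-D3(BJ)/ma-def2-SVP (with p functions on hydrogen) in a conductor-like polarizable continuum model of water, in electronic energy, above the minimum at the reactant end of the path.

What, then, do other levels give on the same structures? Keeping the structures of the saddle point and of the minima on both sides as B3LYP-D3(BJ)/ma-def2-SVP (with p functions on hydrogen) gave them, the barrier in electronic energy above the reactant at its lowest located minimum in a conductor-like polarizable continuum model of water is 19.8 kcal/mol at B3LYP-D3(BJ)/ma-def2-SVP (with p functions on hydrogen), 23.6 kcal/mol at M06-2X/def2-TZVP, 19.6 kcal/mol at PBE0-D3(BJ)/def2-TZVP and 24.5 kcal/mol at ωB97M-V/def2-TZVP.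

Where does the step lead?

The step has a -4.9 kcal/mol reaction energy at B3LYP-D3(BJ)/ma-def2-SVP (with p functions on hydrogen) in a conductor-like polarizable continuum model of water, in electronic energy, between the minima at the two ends of the path.

The step shows a -6.3 kcal/mol reaction energy at ωB97M-V/def2-TZVP//B3LYP-D3(BJ)/ma-def2-SVP (with p functions on hydrogen) in a conductor-like polarizable continuum model of water, in electronic energy, between the minima at the two ends of the path.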